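Look at the groups around the reacting atoms in the step as drawn: `[CH2:9](CCC[N:3]1[C@@H](c2ccccc2)C=C(C)N[C@H]1NN)[Br:7]>>[N+:3]12([CH2:9]CCC1)[C@H](C=C(N[C@H]2NN)C)c1ccccc1.[Br-:7]`. N3 is a ring nitrogen between the carbon bearing the phenyl group and the carbon bearing the hydrazinyl group. It also carries a bromobutyl chain, whose terminal carbon C9 holds Br7. The drawing shows a displacement of bromide by an amine of the same chain, which closes a ring. N3-C9 forms and C9-Br7 breaks. The new ring has five members. In the product N3 carries a formal positive charge and belongs to both rings, with bromide as a separate anion.

The forecaster reasoned that turning a neutral molecule into a cation and an anion should be the main cost. It argued that a good leaving group and an open primary carbon should help. Its neighbours should make N3 a slightly poorer attacker. Contacts between the departing bromide and nearby hydrogens should offset part of the cost, and the attraction of the new cation should hold the bromide too. The forecaster judged the barrier by balancing these effects. It reasoned that the charges must pull well apart at the transition state, so C9-Br7 should be strongly stretched. The forecaster expected the ring and the groups on N3 to keep N3-C9 clearly longer than a finished bond.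

Now the calculation. The optimised saddle point has lengths of 1.98 Å for N3-C9 and 2.53 Å for C9-Br7 in the transition structure. For comparison, the reactant has C9-Br7 at 1.96 Å in the path's first minimum, and the product has N3-C9 measuring 1.51 Å at the product end of the path. The blind guess of 2.10 Å for N3-C9 in the transition state turned out 0.12 Å too long. On the bond to bromine, the guess of 2.60 Å for C9-Br7 lay 0.07 Å too long. GFN2-xTB gave the Wiberg bond orders. This saddle point has a bond order of 0.38 for N3-C9 at the saddle point and a bond order of 0.50 for C9-Br7.

How high is the climb? OrbMol v2 (a neural network potential) provided the geometries and energies. Gas-phase electronic energy is meant, measured from the starting minimum, unless said otherwise. The climb comes out as a barrier of 26.7 kcal/mol. The blind forecast of 25.0 kcal/mol for the barrier lay 1.7 kcal/mol too low. The balance of the whole step is a reaction energy of -3.3 kcal/mol from the first minimum to the last, where the products remain together as an ion pair. A single initial conformer underlies the barrier. The potential imitates ωB97M-V in def2-TZVPD.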